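`Cc1cccc(-[n:2]2[n:9][c:8](C)[o:6][c:4]2=O)c1>>Cc1cccc([N-:2][N+:9]#[C:8]C)c1.O=[C:4]=[O:6]`

`CC(=O)Oc1cccc(-[n:2]2[n:9][c:8](C)[o:6][c:4]2=O)c1>>CC(=O)Oc1cccc([N-:2][N+:9]#[C:8]C)c1.O=[C:4]=[O:6]`

One class holds both reactions shown: taken from left to right as drawn, either one is a loss of carbon dioxide from a 1,3,4-oxadiazol-2(3H)-one to a nitrile imine.

One group separates these two substrates: the methyl member has a methyl group on its benzene ring, and the acetoxy member has an acetoxy group at the same ring position, joined to the ring through its ester oxygen. On the left-hand side of each reaction stands one molecule, a benzene ring carrying N2 of a five-membered ring made of N2, N9, C8, O6 and C4, with a carbonyl oxygen on C4 and a methyl group on C8. On the right-hand side stand two molecules: carbon dioxide, made up of C4, O6 and that carbonyl oxygen, and a nitrile imine, an open chain of C8, N9 and N2 with a positive charge on N9 and a negative charge on N2. Both reactions make the same bond changes. Two ring bonds are gone, C8-O6 and N2-C4, so the ring is open. No pair of atoms is joined on the right that was unjoined on the left. C4-O6 rises to a double bond, and C8-N9 rises to a triple bond. The changed group sits on neither an atom whose bonds change nor a neighbour of one. On both sides it stands meta to the ring carbon that carries N2, with three ring carbons between the group and N2.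

Reactants and products keep the structures optimised at B3LYP-D3(BJ)/def2-SVP, where their harmonic frequencies are computed as well; both reaction energies are defined alike: the difference between the separate, relaxed molecules of the two sides, with the left-hand side subtracted; the reaction energies compared come from the single level B3LYP-D3(BJ)/def2-SVP, for the gas phase; reaction energies are ranked with their signs, the more negative being the lower, and not ranked at 1.0 kcal/mol or less apart; in the free energies the temperature is 298.15 K and each molecule is an ideal gas at 1 atm; both reactions split one molecule into two; the entropy gained with the new free motion enters only the free energy, with a minus sign.

In electronic energy the methyl member shows a reaction energy of 45.0 kcal/mol, the acetoxy member one of 43.5 kcal/mol, so that the acetoxy member lies 1.5 kcal/mol lower.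

In free energy, 28.8 kcal/mol is computed as the reaction energy of the methyl member, 27.5 kcal/mol as that of the acetoxy member; the acetoxy member's reaction energy is the lower of the two, by 1.3 kcal/mol.

The difference, the acetoxy member's reaction energy less the methyl member's, is what a formal exchange would cost or give: the acetoxy member's reaction forwards together with the methyl member's backwards.

Between electronic energy and free energy the shifts in reaction energy are -16.2 kcal/mol for the methyl member, -16.0 kcal/mol for the acetoxy member: the difference goes from -1.5 kcal/mol to -1.3 kcal/mol, a change of 0.2 kcal/mol.

For 86 pairs from 41 reactions of the class, by size, reaction energies shift by 16.4 kcal/mol in the median and differences change by 0.3 kcal/mol; eight in ten differences change by no more than 0.7 kcal/mol; for the 49 pairs that can be ranked in electronic energy, the ranking in free energy is the same in 44, reversed in none and too close to call in 5; this pair is part of that count.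

Looking ahead to the next pair of this class, no correction is applied: the difference in electronic energy is taken over in free energy, and eight times out of ten that misses by 0.7 kcal/mol or less; in 44 of the 49 ranked pairs the lower member stays the same; one reaction energy alone shifts by 16.4 kcal/mol in the median, at least double the 0.3 kcal/mol of a difference; the accuracy of the harmonic treatment is not what these counts test.

This pair: a change of 0.2 kcal/mol in the difference, within the 0.7 kcal/mol that covers eight pairs in ten; the ranking is the same both times: the acetoxy member lies lower in electronic energy and in free energy.

How often such an estimate holds was counted on some computed cases of the class; for further cases it may hold less often.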